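We begin with what the forecaster could see: the structures, the bonds that change and what was asked. It could see no energy, no distance and no bond order from the calculation. So let us put on the board what it had in front of it: `CC[CH:5]=[C:6]=O.FC=[C:7]=[O:9]>>CC[C@@H:5]1[C:6](=O)[O:9]/[C:7]1=C/F`.

As drawn, from left to right, this step is a [2+2] cycloaddition of two ketenes to a 4-alkylidene beta-lactone (the diketene type).

Partner A is `CC[CH:5]=[C:6]=O`, which bears C5 and C6, and partner B is `[O:9]=[C:7]=CF`, which bears C7 and O9. Let us read the structures slowly. C5 bears the ethyl group and one hydrogen, and C6 carries the oxygen of partner A. C7 is the central carbon of partner B; it is bonded to O9 and to the carbon that bears fluorine. On the right, C5-C7 forms and C6-O9 forms. C5-C6 drops to a single bond, and C7-O9 drops to a single bond. The drawn product holds a four-membered ring. The carbon that bears fluorine stays doubly bonded to C7, now outside that ring.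

From these structures alone, what comes to mind? The forecaster reasoned that the terminal carbon of one ketene should attack the central carbon of the other, and that the second bond should trail. The ethyl group on C5 should make that terminal carbon a better nucleophile. The fluorine on the neighbour of C7 should withdraw electron density and make C7 a strong electrophile. The forecaster thought the polarity of the two partners a good match. The forecaster concluded that C5-C7 would be the leading bond and already quite short. It reasoned that C6-O9 would still be long at the transition state. The forecaster argued that the good pairing should bring the barrier a little below that of the unsubstituted case. The forecaster judged the transition state to be central overall since one bond would be far along, the other barely begun and the reaction strongly exothermic.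

We now leave the forecast and take up the calculation, energies to begin with. Energies are given in electronic energy at ωB97M-V/def2-TZVP//B3LYP-D3(BJ)/def2-SVP in the gas phase, unless something else is named, and a barrier is counted from the separated molecules. For the step as drawn we have a -42.2 kcal/mol reaction energy in electronic energy between the separate, relaxed molecules of the two sides at ωB97M-V/def2-TZVP//B3LYP-D3(BJ)/def2-SVP in the gas phase.

What does the climb consist of? We can split it into what the two partners pay to deform and what they get back from each other: the 11.9 kcal/mol of electronic energy to distort partner A, the 26.4 kcal/mol of electronic energy to distort partner B and the electronic interaction energy of -32.0 kcal/mol between them add up to the barrier of 6.3 kcal/mol in electronic energy above the separated molecules at B3LYP-D3(BJ)/def2-SVP in the gas phase. Between the partners, the electronic distortion energy of partner A at B3LYP-D3(BJ)/def2-SVP in the gas phase, 11.9 kcal/mol, is smaller than that of partner B, 26.4 kcal/mol.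

We take the height of the pass once more. The calculation gives a barrier in electronic energy above the separated molecules at ωB97M-V/def2-TZVP//B3LYP-D3(BJ)/def2-SVP in the gas phase that comes to 8.5 kcal/mol. The blind forecast of 24.0 kcal/mol for the barrier in electronic energy above the separated molecules at ωB97M-V/def2-TZVP//B3LYP-D3(BJ)/def2-SVP in the gas phase came out 15.5 kcal/mol too high.

Now the geometry, one bond at a time, starting with the carbon-carbon contact. The optimised structure has a C5-C7 distance of 1.68 Å at the transition state. The forecast of 2.05 Å for C5-C7 came out 0.37 Å too long. For scale, we note a C5-C7 distance of 1.51 Å at the product end of the path.

The ring still has to close through oxygen, and here we look at a C6-O9 distance of 2.50 Å at the transition state. The forecast of 2.38 Å for C6-O9 came out 0.12 Å too short, which counts as a hit. For comparison, we note a C6-O9 distance of 1.40 Å at the product end of the path.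

Distances are one measure of the bonds, and we also have orders and charges: the charges are IAO charges and the bond orders are of Wiberg's kind, in the IAO basis, at B3LYP-D3(BJ)/def2-SVP. The two forming bonds show C5-C7 with a bond order of 0.68 at the transition state and C6-O9 with a bond order of 0.12. The two bonds drawn double in the partners show C5-C6 with a bond order of 1.21 and C7-O9 with a bond order of 1.47. At the transition state, C5-C7 is further along than C6-O9, and along the path C5-C7 changes before C6-O9. In terms of progress, C5-C7 stands at 68% of its change in bond order at the transition state, while C6-O9 stands at 12% of its change in bond order. On average the two forming bonds stand at 40% of their change in bond order, and the calculation reports a synchronicity of 0.30 at the transition state. The path runs in one stage.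

What about the electrons between the two molecules? Among the frontier orbitals, the gap from the HOMO of partner A to the LUMO of partner B at B3LYP-D3(BJ)/def2-SVP, 4.0 eV, is smaller than the gap from the HOMO of partner B to the LUMO of partner A at B3LYP-D3(BJ)/def2-SVP, 5.6 eV. Charge moves as well: partner A has given up 0.49 e of charge at the transition state.

That leaves the overall look of the saddle point. The blind forecast that the transition state would be central holds: this is a central transition state.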